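`NC(=O)[C:4]([O:9][C:6](=O)O)=[CH2:2]`

Student: When somebody quotes a barrier for this acyl shift, how far does the number depend on the level that was used?

Tutor: Start with the ring in which the bonds change. At the saddle point the reacting atoms C2, C4, O9 and C6 form a ring of four atoms. Read the reactant `NC(=O)[C:4]([O:9][C:6](=O)O)=[CH2:2]` to see what that ring does. C4 carries the amide group, is doubly bonded to the methylene carbon C2, and holds through O9 the carboxyl carbon C6. In the product `NC(=O)[C:4](=[O:9])[CH2:2][C:6](=O)O` the carboxyl carbon sits on C2. So C2-C6 forms and C6-O9 breaks. Around them, C4-O9 rises to a double bond, giving a ketone, and C2-C4 drops to a single bond. The whole change reads `NC(=O)[C:4]([O:9][C:6](=O)O)=[CH2:2]>>NC(=O)[C:4](=[O:9])[CH2:2][C:6](=O)O`.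

Now the convention for the energies. In what comes next, the level is B3LYP-D3(BJ)/def2-SVP in the gas phase and the energies are given in electronic energy, unless something else is named; a barrier is counted from the minimum at the reactant end of the path. The saddle point and the minima on both sides were optimised at that level, and every other level enters as a single point on those structures.

Two questions are open. What does each of the other two levels do to the barrier of this step? And how high is the barrier at each of the three?

The shifts come before the barriers themselves, one level after another. For the one, going from B3LYP-D3(BJ)/def2-SVP to M06-2X/def2-TZVP//B3LYP-D3(BJ)/def2-SVP, in electronic energy in the gas phase, raises the barrier, counted from the minimum at the reactant end of the path, by 3.9 kcal/mol. For the other, going from B3LYP-D3(BJ)/def2-SVP to ωB97M-V/def2-TZVP//B3LYP-D3(BJ)/def2-SVP, in electronic energy in the gas phase, moves the barrier, counted from the minimum at the reactant end of the path, by 0.4 kcal/mol, which counts as about the same.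

With the shifts in hand, turn to the heights, in the same order of levels. For this four-atom ring at the saddle point, the barrier in electronic energy above the minimum at the reactant end of the path in the gas phase, always with the saddle point and the minima on both sides as optimised at B3LYP-D3(BJ)/def2-SVP, comes to 55.7 kcal/mol at B3LYP-D3(BJ)/def2-SVP, 59.6 kcal/mol at M06-2X/def2-TZVP and 56.1 kcal/mol at ωB97M-V/def2-TZVP.

There remains the energy between the two ends of the path, from the enol carbonate to the keto acid. What does each of the three levels say about it? At the geometry's own level the step has a reaction energy of -12.0 kcal/mol in electronic energy between the minima at the two ends of the path at B3LYP-D3(BJ)/def2-SVP in the gas phase. The next single point yields a reaction energy of -10.3 kcal/mol in electronic energy between the minima at the two ends of the path at M06-2X/def2-TZVP//B3LYP-D3(BJ)/def2-SVP in the gas phase. The remaining one returns a reaction energy of -12.9 kcal/mol in electronic energy between the minima at the two ends of the path at ωB97M-V/def2-TZVP//B3LYP-D3(BJ)/def2-SVP in the gas phase.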